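`Br/[CH:6]=[CH:5]/[CH:1]=[CH2:3].C[C:2]#[C:7]C#N`

Both dienes carry a single group on the terminal carbon C6, an atom that gains a bond in the reaction: a bromine atom in the bromo member, a methyl group in the methyl member. The other terminus, C3, is a bare methylene end. The partner in both reactions is `C[C:2]#[C:7]C#N`, whose triple bond joins C2, which bears a methyl group, to C7, which bears the cyano group. The bromo member is drawn as `Br/[CH:6]=[CH:5]/[CH:1]=[CH2:3].C[C:2]#[C:7]C#N>>C[C:2]1=[C:7](C#N)[C@H:6](Br)[CH:5]=[CH:1][CH2:3]1`, and the methyl member as `C/[CH:6]=[CH:5]/[CH:1]=[CH2:3].C[C:2]#[C:7]C#N>>C[C@@H:6]1[CH:5]=[CH:1][CH2:3][C:2](C)=[C:7]1C#N`. Two bonds form, C3-C2 and C6-C7, and the product holds a six-membered ring in which C1-C5 rises to a double bond, C1-C3 and C5-C6 drop to single bonds, and C2-C7 drops from a triple to a double bond.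

The forecaster reasoned that the cyano group would make the alkyne the electron acceptor and that the reaction would be governed by how well the diene gave up electron density. A methyl group on C6 was thought to be a clean donor that would raise the diene's donor orbital. The forecaster judged bromine to be close to neutral or slightly deactivating, with inductive withdrawal set against weak donation from its lone pairs. Its size should add a small penalty as C6 became tetrahedral beside the cyano group. The forecaster concluded that the methyl member would have the lower barrier and put a definite size on the gap.

Unless something else is named, an energy here is an electronic energy at ωB97M-V/def2-TZVP on geometries from B3LYP-D3(BJ)/def2-SVP in the gas phase and a barrier is counted from the separated molecules. The blind forecast that the methyl member would have the lower barrier holds: the barrier in electronic energy above the separated molecules at ωB97M-V/def2-TZVP//B3LYP-D3(BJ)/def2-SVP in the gas phase for the bromo member, 24.2 kcal/mol, is higher than that for the methyl member, 22.1 kcal/mol. On the size of the gap, the blind forecast of 2.0 kcal/mol for the gap by which the methyl member would lie below the other, both barriers taken in electronic energy above the separated molecules at ωB97M-V/def2-TZVP//B3LYP-D3(BJ)/def2-SVP in the gas phase, came out 0.1 kcal/mol too small, which counts as a hit. In the calculation, the barrier in electronic energy above the separated molecules at ωB97M-V/def2-TZVP//B3LYP-D3(BJ)/def2-SVP in the gas phase of the bromo member lies 2.1 kcal/mol above that of the methyl member.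

At the transition state of each member the reacting atoms form a ring of six atoms. By bond order is meant the Wiberg bond order in the IAO basis, by charge the IAO charge, at B3LYP-D3(BJ)/def2-SVP. The transition state is early in both members. The group stands on C6. The bond to ask about next is C6-C7. At the transition state of the bromo member, C6-C7 is less advanced than C3-C2, and at the transition state of the methyl member, C3-C2 is further along than C6-C7. At the carbon that carries the group, the charge on C6 at the transition state of the bromo member, -0.18 e, is more negative than that at the transition state of the methyl member, -0.06 e. Across the remaining sites, the two members are about the same in the share of its change in bond order that C3-C2 has made, the share of its change in bond order that C6-C7 has made, the charge on C3, the charge on C2 and the charge on C7, all at the transition state. At the end of the step, the reaction energy in electronic energy between the separate, relaxed molecules of the two sides at ωB97M-V/def2-TZVP//B3LYP-D3(BJ)/def2-SVP in the gas phase for the bromo member, -64.6 kcal/mol, is lower than that for the methyl member, -63.1 kcal/mol. Finally, the barrier in electronic energy above the separated molecules at B3LYP-D3(BJ)/def2-SVP in the gas phase for the methyl member, 14.8 kcal/mol, is lower than that for the bromo member, 17.4 kcal/mol.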